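`O=[C:9]([N:1]=[N+:3]=[N-:5])[C:8]1(c2ccccc2F)CC1`

Which bonds have to be made and which have to go among C8-N1, C8-C9 and N1-N3? You read that off the reaction: `O=[C:9]([N:1]=[N+:3]=[N-:5])[C:8]1(c2ccccc2F)CC1>>[N:5]#[N:3].O=[C:9]=[N:1][C:8]1(c2ccccc2F)CC1`. The step drawn here, read from left to right, is a Curtius rearrangement.

Take the left side of the arrow. What is the reactant? It is an acyl azide, a single molecule with a chain of three nitrogens, N1, N3 and N5, attached to the carbonyl carbon C9. N1 is joined to C9 by a single bond and to N3 by a double bond. N3 carries a formal plus charge and a double bond to N5, and N5 carries a formal minus charge. C9 has a double bond to an unlabelled oxygen and a single bond to C8. The drawing also holds a cyclopropane ring, three carbon atoms in all. C8 is one of them, and it bears a phenyl ring with a fluorine on the ring carbon next to the point of attachment.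

Now the right side, where you find two molecules. What are they? One is dinitrogen, N3 and N5 joined by a triple bond. The other is an isocyanate, in which C9 has double bonds to the oxygen and to N1, and N1 also holds C8. Neither molecule carries a formal charge.

What is new on the product side? C8-N1 forms. What is gone? C8-C9 breaks, and N1-N3 breaks. C8 passes from C9 to N1. C9-N1 rises to a double bond. N3-N5 is drawn double on the left and triple on the right.

Reaction energies are differences between the separate, relaxed molecules of the two sides; the comparison is of electronic energies in the gas phase; the geometries come from B3LYP-D3(BJ)/def2-SVP and stay the same at both levels. At B3LYP-D3(BJ)/def2-SVP this step's reaction energy is -40.4 kcal/mol; at B3LYP-D3(BJ)/def2-TZVP it is -45.2 kcal/mol: the reaction energy shifts by -4.8 kcal/mol. Among the 224 steps counted for this class, the shift has its median at -4.8 kcal/mol; -5.4 kcal/mol to -4.5 kcal/mol holds eight of ten; among those counted, this step lies inside that span. For a further step in this class, its reaction energy at B3LYP-D3(BJ)/def2-SVP less 4.8 kcal/mol stands for the one at B3LYP-D3(BJ)/def2-TZVP, give or take 0.6 kcal/mol, that span's farthest reach from its median; such a margin covers the move from one level to the other and says nothing of the error left at the second. On this step -40.4 kcal/mol less 4.8 kcal/mol gives -45.2 kcal/mol, which is the value computed at B3LYP-D3(BJ)/def2-TZVP to the tenth.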